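Put yourself at the board with nothing but the drawing: `C[C:4](C)=[NH:7].[H]/[N:6]=[CH:3]\N>>C[C:4]1(C)[NH:7][CH:3](N)[NH:6]1`. The forecaster thought of it as a cycloaddition, two carbon-nitrogen double bonds coming together to close a four-membered ring. Before we follow that thought, get the atoms straight. Partner A is `C[C:4](C)=[NH:7]`, which bears C4 and N7, and partner B is `[H]/[N:6]=[CH:3]\N`, which bears C3 and N6. C4 carries two methyl groups and a double bond to N7. C3 carries an amino group, one hydrogen and a double bond to N6. Read across the arrow and you find the four-membered ring of the product, with C4, N7, C3 and N6 in it. The new bonds are C4-N6 and N7-C3, while C4-N7 drops to a single bond and C3-N6 drops to a single bond.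

What can you do with that and no computer? You start with the height of the climb. The forecaster reasoned that a thermal four-centre closure would be costly because the two double bonds would have to twist against each other. It also expected a toll from the tight angles of the small ring. The forecaster reasoned that each new bond would be a nitrogen lone pair attacking a carbon. It concluded that this polar character would soften the cost somewhat.

Which of the two new bonds should be the shorter one at the transition state? The forecaster argued that the two methyl groups on C4 would stand in the way of N6. It also reasoned that the amino group on C3 would make that carbon a weaker target. The forecaster judged N7 onto C3 to be the better contact because N7 would be fairly basic and C3 open to approach. It expected N7-C3 to be close to a stretched single bond at the transition state and C4-N6 to remain clearly longer.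

And the look of the transition state? The forecaster pictured one bond largely formed and the other only beginning. The transition state should then sit midway along the path, and that would make it central.

Now take the calculation, one item at a time. How high is the climb? What follows is electronic energy at ωB97M-V/def2-TZVP on geometries from B3LYP-D3(BJ)/def2-SVP in the gas phase wherever nothing else is named, with each barrier counted from the complex of the two partners. A first figure for the climb is a barrier of 42.7 kcal/mol in electronic energy above the separated molecules at B3LYP-D3(BJ)/def2-SVP in the gas phase. The second figure is a barrier of 50.5 kcal/mol in electronic energy above the complex of the two partners at ωB97M-V/def2-TZVP//B3LYP-D3(BJ)/def2-SVP in the gas phase. The blind forecast of 36.0 kcal/mol for the barrier in electronic energy above the complex of the two partners at ωB97M-V/def2-TZVP//B3LYP-D3(BJ)/def2-SVP in the gas phase lies 14.5 kcal/mol under the calculated value.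

Where should you look next? Look at what it costs to bend the two molecules into shape. The electronic distortion energy of partner A at B3LYP-D3(BJ)/def2-SVP in the gas phase, 32.7 kcal/mol, is larger than that of partner B, 10.8 kcal/mol. Once bent, the two partners meet with an electronic interaction energy of -0.7 kcal/mol between the two distorted partners at the transition state at B3LYP-D3(BJ)/def2-SVP in the gas phase. Which orbitals face each other across the narrowest gap? The gap from the HOMO of partner B to the LUMO of partner A at B3LYP-D3(BJ)/def2-SVP, 6.7 eV, is smaller than the gap from the HOMO of partner A to the LUMO of partner B at B3LYP-D3(BJ)/def2-SVP, 8.0 eV. And the end of the path? The calculation closes on a reaction energy in electronic energy between the minima at the two ends of the path at ωB97M-V/def2-TZVP//B3LYP-D3(BJ)/def2-SVP in the gas phase that comes to 3.5 kcal/mol.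

Now the geometry. What about the bond from N6 to C4? The optimised structure has a C4-N6 distance of 1.54 Å at the transition state. The forecast of 2.15 Å for C4-N6 is 0.61 Å longer than the calculated value. And the bond from N7 to C3? The saddle point has an N7-C3 distance of 2.36 Å. The forecast of 1.78 Å for N7-C3 is 0.58 Å shorter than the calculated value. For scale, the calculation gives a C4-N6 distance of 1.48 Å at the product end of the path and an N7-C3 distance of 1.48 Å.

By bond order is meant the Wiberg bond order in the IAO basis, by charge the IAO charge, at B3LYP-D3(BJ)/def2-SVP. With that meaning fixed, how far have the bonds come? The saddle point carries a C4-N6 bond order of 0.81 at the transition state and an N7-C3 bond order of 0.27. The two drawn double bonds stand at a C4-N7 bond order of 1.13 and a C3-N6 bond order of 1.34. C4-N6 has covered 83% of the way to its product bond order, and N7-C3 has covered 28% of the way to its product bond order. On average the two forming bonds stand at 56% of their change in bond order. Which look does that give the saddle point? The blind forecast that the transition state would be central holds: this is a central transition state.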